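`CC(=O)[C:7]1=[CH:4][C@H:9](c2ccccc2)[S:1](=O)(=O)[CH2:3]1>>CC(=O)[C:7](/[CH:4]=[CH:9]/c1ccccc1)=[CH2:3].O=[S:1]=O`

`COC[C:7]1=[CH:4][C@H:9](c2ccccc2)[S:1](=O)(=O)[CH2:3]1>>COC[C:7](/[CH:4]=[CH:9]/c1ccccc1)=[CH2:3].O=[S:1]=O`

Read from left to right, both reactions drawn here are of one class: each is a cheletropic loss of sulfur dioxide from a 3-sulfolene to a diene.

The single change between the two structures is the group on C7: an acetyl group in the acetyl member, a methoxymethyl group in the methoxymethyl member. In the acetyl member, the carbonyl carbon of that group is bonded to C7; in the methoxymethyl member, a methylene carbon is bonded to C7, and that carbon carries a methoxy group. Everything else is common to both. Each reactant is a five-membered cyclic sulfone with one carbon-carbon double bond in the ring. Around the ring run S1, C3, C7, C4 and C9, with S1 bonded to both C3 and C9. S1 bears two oxygen atoms, C3 is a methylene carbon, C4 carries one hydrogen, and C9 carries one hydrogen and a phenyl group. C4-C7 is the ring double bond.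

In both reactions two bonds break, C9-S1 and C3-S1, and no bond forms between atoms unconnected in the reactant. C9-C4 rises to a double bond, C7-C3 rises to a double bond, and C4-C7 drops to a single bond. C7, the atom that bears the changed group, belongs to neither broken bond; it stands next to C3, which loses its bond to S1, and it is an end of both C7-C3 and C4-C7. The products are sulfur dioxide, which holds S1 and its two oxygen atoms, and an open-chain diene with the carbon chain C3, C7, C4, C9. The diene keeps the changed group on C7 and the phenyl group on C9, and its C9-C4 double bond is drawn trans.

Electronic energy and the gas phase hold for every barrier here; the energies at both levels rest on the geometries optimised at B3LYP-D3(BJ)/def2-SVP; the zero of both barriers is the reactant at its lowest located minimum; two barriers that lie 1.0 kcal/mol or less apart count as too close to call. At M06-2X/def2-TZVP, the acetyl member has a barrier of 25.2 kcal/mol and the methoxymethyl member one of 26.6 kcal/mol, a gap of 1.4 kcal/mol with the acetyl member as the lower. At ωB97M-V/def2-TZVP one finds a barrier of 28.0 kcal/mol for the acetyl member and of 29.0 kcal/mol for the methoxymethyl member, a gap of 1.0 kcal/mol: too close to call. The acetyl member's barrier moves by +2.8 kcal/mol from M06-2X/def2-TZVP to ωB97M-V/def2-TZVP, the methoxymethyl member's by +2.4 kcal/mol; taken as the methoxymethyl member's barrier less the acetyl member's, the gap is +1.4 kcal/mol at M06-2X/def2-TZVP and +1.0 kcal/mol at ωB97M-V/def2-TZVP, a move of 0.4 kcal/mol. With 397 pairs of 293 reactions of this class counted, a gap moves by 0.2 kcal/mol in the median where a barrier moves by 2.1 kcal/mol (sizes alone), and by 0.4 kcal/mol or less in eight pairs of ten; 240 of the pairs have a gap that is called at M06-2X/def2-TZVP: at ωB97M-V/def2-TZVP the order is kept in 227 of these, turned round in none and too close to call in 13; the count holds this pair too. Where a further pair of the class comes in, the gap at M06-2X/def2-TZVP stands for the gap at ωB97M-V/def2-TZVP, give or take 0.4 kcal/mol in eight cases of ten; a single barrier is another matter: its median move, 2.1 kcal/mol, is at least twice the gap's, 0.2 kcal/mol; the 0.4 kcal/mol comes from the spread of the gaps' moves and holds nothing of the error of either level. The gap of this pair moves by 0.4 kcal/mol, which lies within the 0.4 kcal/mol of eight in ten; the pair's order, called at M06-2X/def2-TZVP, comes too close to call at ωB97M-V/def2-TZVP.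

How often such an estimate holds was counted on some computed cases of the class; for further cases it may hold less often.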